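`[H]/N=[C:7](/[N:6]=[N:4]\[H])[C:3](C)=N`

Let us draw the ring in which the bonds change: at the saddle point the reacting atoms C3, N6 and C7 close a ring of three atoms. We start from `[H]/N=[C:7](/[N:6]=[N:4]\[H])[C:3](C)=N`. In it C7 carries an imine nitrogen, the azo nitrogen N6 and the carbon C3, and C3 itself holds a methyl group and an imine nitrogen of its own. N6 is doubly bonded to N4, which bears a hydrogen. The product is `[H]/N=[C-:7]/[N+:6](=[N:4]\[H])[C:3](C)=N`. Reading one drawing against the other, we see the whole group on C3 walk from carbon to the neighbouring nitrogen: C7-C3 breaks, C3-N6 forms. N6 ends with three neighbours and a formal positive charge, and C7, left with two neighbours, takes the formal negative charge. So a neutral chain turns into a species with separated formal charges, by way of a triangle.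

What do we want to know? How high is the climb to that triangle, and how many kilocalories does the answer move when the same saddle point is handed to another functional and basis set? For the bookkeeping, barriers are counted from the minimum at the reactant end of the path; unless something else is named they are given in electronic energy, in the gas phase, at B3LYP-D3(BJ)/def2-SVP. The geometries were found there, and every other level is a single point on them.

We begin where the geometries come from. The calculation gives a 67.2 kcal/mol barrier in electronic energy above the minimum at the reactant end of the path at B3LYP-D3(BJ)/def2-SVP in the gas phase. For the two ends of the path it gives a reaction energy of 36.9 kcal/mol in electronic energy between the minima at the two ends of the path at B3LYP-D3(BJ)/def2-SVP in the gas phase.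

Now we strip the dispersion term and keep functional and basis set. The calculation then gives a 66.9 kcal/mol barrier in electronic energy above the minimum at the reactant end of the path at B3LYP/def2-SVP//B3LYP-D3(BJ)/def2-SVP in the gas phase, and beside it stands a reaction energy of 36.5 kcal/mol in electronic energy between the minima at the two ends of the path at B3LYP/def2-SVP//B3LYP-D3(BJ)/def2-SVP in the gas phase. As for the term itself, at B3LYP-D3(BJ)/def2-SVP, in electronic energy, the D3(BJ) dispersion term moves the barrier, counted from the minimum at the reactant end of the path, by 0.3 kcal/mol, which counts as about the same.

Next we change both functional and basis set. For the barrier we find a 70.3 kcal/mol barrier in electronic energy above the minimum at the reactant end of the path at M06-2X/def2-TZVP//B3LYP-D3(BJ)/def2-SVP in the gas phase, and for the step as a whole a reaction energy of 41.6 kcal/mol in electronic energy between the minima at the two ends of the path at M06-2X/def2-TZVP//B3LYP-D3(BJ)/def2-SVP in the gas phase. As for the shift, going from B3LYP-D3(BJ)/def2-SVP to M06-2X/def2-TZVP//B3LYP-D3(BJ)/def2-SVP, in electronic energy in the gas phase, raises the barrier, counted from the minimum at the reactant end of the path, by 3.1 kcal/mol.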